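Problem. Take the reaction `[H]/N=[C:4](N)\[CH:9]=[C:3](\N)[CH:2]=O>>[H]/N=[C:4](/N)[CH:2]=O.N[C:3]#[CH:9]`, in which one chain gives two molecules. How high is the barrier above the reactant, and where between the two sides does the transition state stand? The energies are electronic energies at B3LYP-D3/TZVP in the gas phase, each side as the set optimised it, each molecule on its own: the energies and the saddle point come from the RGD1 data set, which assigned the saddle point to this reaction with a trained classifier and reports no path followed from it at a DFT level. Ours are the bond orders (Wiberg, IAO basis) and the IAO charges, at B3LYP-D3(BJ)/def2-SVP on the set's geometries.

Solution. What has to be known before anything else is which bonds change. In the reactant `[H]/N=[C:4](N)\[CH:9]=[C:3](\N)[CH:2]=O` the chain runs C4, C9, C3, C2, with the formyl carbon C2 on C3 and the amidine carbon C4 on C9. In the product `[H]/N=[C:4](/N)[CH:2]=O` C4 and C2 are bonded to each other, and `N[C:3]#[CH:9]` keeps C3 and C9 alone. So C4-C2 forms, while C4-C9 breaks and C3-C2 breaks, and C3-C9 is drawn double in the reactant and triple in the product. The reacting atoms form a ring of four atoms at the transition state.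

What do the distances in that ring look like? The optimised saddle point has C4-C2 at 1.80 Å and C4-C9 at 2.16 Å and C3-C2 at 1.60 Å at the transition state.

How far has each of the three bonds changed? On the new bond, C4-C2 stands at 61% of its change in bond order. On the two breaking bonds, C4-C9 stands at 74% of its change in bond order, and C3-C2 stands at 26% of its change in bond order. Do the two breaking bonds differ in rank? In the calculation, C4-C9 is further along than C3-C2 at the transition state. And the bond that stays between C3 and C9? The computed value is a bond order of 1.88 for C3-C9 at the transition state.

Where does that place the saddle point as a whole? Here on average the three forming and breaking bonds stand at 54% of their change in bond order, and the transition state is central.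

How high is the climb? The calculation finds a 98.6 kcal/mol barrier above the reactant. What does the product side cost? It comes out with a reaction energy of 46.7 kcal/mol. And the way back? That direction has a reverse barrier of 51.8 kcal/mol above the separate products.

The answer: a barrier of 98.6 kcal/mol above the reactant at B3LYP-D3/TZVP; a central transition state.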